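What has to be made and what has to be broken in `C1CC1C[C:1](CC1CC1)=[O+:6][O-:4].[OH2:8]>>C1CC1C[C:1](CC1CC1)([O:6][OH:4])[OH:8]`?

Two bonds have to be made, C1-O8 and O4-H8, and one has to be broken, O8-H8. As drawn, from left to right, this step is an addition of the O-H bond of a single water or alcohol molecule across a carbonyl oxide, computed in the gas phase. The left side holds two molecules. In the carbonyl oxide, the central carbon C1 is double-bonded to O6, and O6 carries the terminal oxygen O4. As drawn, O6 bears a formal positive charge and O4 a formal negative charge. C1 has three neighbours: O6 and the methylene carbons of two cyclopropylmethyl groups. Each of those groups is a methylene carbon bearing a three-membered ring. The partner is water, with O8 bonded to H8 and to a second hydrogen. The right side holds one molecule, `[OH:4][O:6][C:1]([OH:8])(CC1CC1)CC1CC1`, and it has no formal charges. There the C1-O6 bond drops to a single bond, and C1 has four neighbours, with O8 as the new one and a hydroxyl group in place at that oxygen. H8 passes from O8 to O4, where it caps a hydroperoxide group joined to C1 through O6.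

One set of geometries, optimised at B3LYP-D3(BJ)/def2-SVP, serves both levels; a reaction energy is the difference between the separate, relaxed molecules of the two sides; electronic energies in the gas phase are used throughout. This step's reaction energy reads -46.3 kcal/mol at M06-2X/def2-TZVP and -44.7 kcal/mol at ωB97M-V/def2-TZVP; the shift is +1.6 kcal/mol. For this class (95 counted steps), the same change of level shifts the reaction energy by +1.6 kcal/mol in the median, by +0.5 kcal/mol to +2.2 kcal/mol in eight of ten; this step, one of those counted, lies inside that span. As to a further step of the class, add 1.6 kcal/mol to its reaction energy at M06-2X/def2-TZVP to estimate the one at ωB97M-V/def2-TZVP, usually to within 1.1 kcal/mol, that span's farthest reach from its median; the margin is on the shift between the two levels alone, not on how accurate either level is. On this step -46.3 kcal/mol plus 1.6 kcal/mol gives -44.7 kcal/mol, which is the value computed at ωB97M-V/def2-TZVP to the tenth.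

How often such an estimate holds was counted on some computed cases of the class; for further cases it may hold less often.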